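`CC(=O)O/[CH:6]=[CH:2]/[CH:1]=[CH2:4].C[N:3]=[O:8]>>CC(=O)O[C@H:6]1[CH:2]=[CH:1][CH2:4][O:8][N:3]1C`

`[CH2:6]=[CH:2][CH:1]=[CH2:4].C[N:3]=[O:8]>>C[N:3]1[CH2:6][CH:2]=[CH:1][CH2:4][O:8]1`

The two reactions drawn here belong to one class: read from left to right, each is a hetero-Diels-Alder reaction of a diene with a heterodienophile.

The acetoxy member, drawn first, and the hydrogen member, drawn second, share one heterodienophile, nitrosomethane. Its nitrogen N3 carries a methyl group and is double-bonded to oxygen O8. Both dienes have the same four-carbon chain, C6, C2, C1 and C4, with double bonds at C6-C2 and C1-C4. In the hydrogen member this diene is butadiene. In both members, C6-N3 forms and C4-O8 forms, while no bond breaks. C6-C2 drops to a single bond, C1-C4 drops to a single bond, N3-O8 drops to a single bond, and C2-C1 rises to a double bond. The one group that is changed stands on C6: the acetoxy member has an acetoxy group there, bound through its ester oxygen, where the hydrogen member has a hydrogen. This carbon is one of the two diene ends that gain a new bond, so the group sits directly on a reacting atom. Each product is a six-membered ring of C6, C2, C1, C4, O8 and N3, with the methyl group on N3. C4 is a methylene group in both products. At C6, the hydrogen member's product has a second methylene group, and the acetoxy member's product has a stereocentre bearing the acetoxy group and one hydrogen.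

Two barriers that lie 1.0 kcal/mol or less apart count as too close to call; electronic energy and the level B3LYP-D3(BJ)/def2-SVP hold for every barrier here; one set of geometries, from the gas phase, serves both media; for either member a barrier is the height above the separated molecules. The acetoxy member's barrier stands at 2.9 kcal/mol and the hydrogen member's at 4.5 kcal/mol in the gas phase: the acetoxy member has the lower one, by 1.6 kcal/mol. For the acetoxy member the barrier in a conductor-like polarizable continuum model of toluene is 3.6 kcal/mol, for the hydrogen member it is 5.2 kcal/mol: the acetoxy member has the lower one, by 1.6 kcal/mol. Between the gas phase and the conductor-like model of toluene the two barriers move by +0.7 kcal/mol (the acetoxy member) and +0.7 kcal/mol (the hydrogen member): taken as the hydrogen member's barrier less the acetoxy member's, the gap is +1.6 kcal/mol before the change and after, no move to the tenth. Among 507 counted pairs that 515 reactions of the class form, a gap moves by 0.3 kcal/mol in the median where a barrier moves by 0.5 kcal/mol (sizes alone), and by 0.7 kcal/mol or less in eight pairs of ten; 355 of the pairs have a gap that is called in the gas phase: in the conductor-like model of toluene the order is kept in 337 of these, turned round in none and too close to call in 18; this pair is among those counted. With a further pair of the class in view, take the gap in the gas phase as the estimate of the gap in the conductor-like model of toluene, usually to within 0.7 kcal/mol; against a gap's 0.3 kcal/mol, a barrier's own median move is 0.5 kcal/mol: more, but not twice as much; these numbers leave aside how near the continuum model comes to the truth. With 0.0 kcal/mol, the move of this pair's gap lies within the 0.7 kcal/mol that eight of ten keep; and the order stands: the lower barrier is the acetoxy member's in the gas phase and in the conductor-like model of toluene.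

How often such an estimate holds was counted on some computed cases of the class; for further cases it may hold less often.

The gas-phase barriers are better taken from ωB97M-V/def2-TZVP, which on the same geometries gives 11.8 kcal/mol for the acetoxy member and 13.8 kcal/mol for the hydrogen member.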